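What changes in this step, atom by atom, and which bonds are new on the product side?

Start with the groups at the reacting atoms of the reactant, `c1coc(/[CH:8]=[CH:6]/[CH2:2][N:9]=[N+:1]=[N-:3])c1`. The furan ring is joined, through the ring carbon next to its oxygen, to C8, the alkene carbon at one end of a three-carbon chain. C2, at the other end of that chain, is a methylene carbon that bears the azide group through N9, and C6 is the alkene carbon between them. N3 is the free end of that azide group and carries its negative formal charge. The product is `c1coc([C@@H:8]([N:3]=[N+:1]=[N-:9])[CH:6]=[CH2:2])c1`, one molecule again, built from the same atoms as the reactant.

The step drawn here, read from left to right, is a [3,3]-sigmatropic shift of an allylic azide (Winstein rearrangement).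

On the product side N3-C8 is a new bond, and N9-C2 is gone. The azide group now stands on C8 through N3, and N9 is its free end, with the negative formal charge on it. In the carbon chain, C6-C8 drops to a single bond and C2-C6 rises to a double bond, and C2 becomes the methylene end of a vinyl group. C8, an alkene carbon in the reactant, is a saturated carbon in the product, and the drawing gives this stereocentre one defined configuration.

Geometries, harmonic frequencies and energies are all computed at B3LYP-D3(BJ)/def2-SVP in the gas phase; throughout this class one molecule becomes another; both reaction energies are taken between the reactant and the product, each at its lowest located minimum, the reactant side's energy being taken off the product side's. A correction of -0.3 kcal/mol leads from this step's reaction energy of 8.0 kcal/mol in electronic energy to 7.7 kcal/mol with zero-point energy. Every vibration keeps some energy even at absolute zero, its zero-point energy; no molecule is gained or lost here, so the correction reflects stiffer or softer vibrations, not more or fewer of them. Over 14,077 computed steps of every class in which one molecule becomes another (up to 26 non-hydrogen atoms), the median of the corrections is 0.0 kcal/mol and four in five fall between -0.9 kcal/mol and +1.8 kcal/mol; without a class to go by, the estimate is the electronic reaction energy itself, give or take 1.8 kcal/mol. Within the class, over 108 counted steps, the correction has its median at -0.5 kcal/mol; -0.9 kcal/mol to -0.3 kcal/mol holds four of five; this step's own correction lies at the upper end of that range. The finer rule puts the reaction energy with zero-point energy of a further step of the class at its electronic reaction energy less 0.5 kcal/mol, margin 0.4 kcal/mol (how far that range reaches from its median); such a margin covers the correction alone and says nothing of how accurate either reaction energy is. Here the rule by the count of molecules leaves 8.0 kcal/mol as it stands, and the calculation gives 7.7 kcal/mol: a gap of 0.3 kcal/mol, inside that rule's margin of 1.8 kcal/mol. Worked with the class's median, 8.0 kcal/mol less 0.5 kcal/mol comes to 7.5 kcal/mol, 0.2 kcal/mol from the computed 7.7 kcal/mol, inside the class's margin of 0.4 kcal/mol; of the two the class's rule lands nearer.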